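How high is the barrier when this copper complex passes its boryl group to the alkene it holds? Start with the drawing, and keep its labels in view, for they carry the whole story.

`[Cu:4]<-1(<-[C:1]2N(C(C)C)C=CN2C(C)C)(<-[CH2:5]=[CH:2]1[C@H]1[C@@H](N=C(c2ccc(C)cc2)O1)Sc1ccccc1)[B:3]1OCCO1>>[Cu:4](<-[C:1]1N(C(C)C)C=CN1C(C)C)[C@@H:2]([C@H]1[C@@H](N=C(c2ccc(cc2)C)O1)Sc1ccccc1)[CH2:5][B:3]1OCCO1`

Look first at what sits on the metal. In the starting complex Cu4 bears a diisopropyl imidazolylidene carbene and a boryl group. The boron B3 belongs to a five-membered ring with two oxygens, and C1 is the carbene carbon. The third partner is the alkene, held side-on through C2 and C5. C5 is the end carbon, and C2 carries a five-membered ring holding oxygen and nitrogen, with a tolyl group on the ring carbon between them and a phenylthio group on the carbon beside nitrogen. What happens here is the shift of a boryl group from copper to the end carbon of a bound alkene. As drawn, C5-B3 forms while Cu4-B3 and Cu4-C5 break. Before any figures, note their origin. A neural network potential named OrbMol v2 produced energies and structures; OrbMol v2 aims to copy ωB97M-V/def2-TZVPD, and a small network taught at this level on similar steps corrected energies and geometries alike. The complex was treated as a singlet throughout.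

The forecaster had the structures, the type of step, the method and a remark on the start, and no number. The forecaster judged that the carbene, a strong and compact donor, would stay firmly on copper and keep the boryl group nucleophilic. It reasoned that the boron, held in a small ring, had little bulk and kept an empty orbital able to accept electrons from C5. It expected a slide of the boryl onto unhindered C5, with copper staying on C2. It reasoned that the electron-poor ring beside C2 would stabilise the growing copper-carbon bond and that its bulk would cost only a little, which pointed to a modest barrier. It judged the step strongly downhill, with a strong carbon-boron sigma bond replacing a carbon-carbon pi bond and the weaker copper-boron bond. It expected an early to moderate saddle point, with the copper-boron bond stretching only slightly while boron already engaged C5.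

Now for the answer to your question. Numbers mean gas-phase electronic energy, counted from the starting form. The computation returns a climb of 7.2 kcal/mol to the saddle point. The path was traced from one initial conformer. The guess for the barrier, 10.5 kcal/mol, was 3.3 kcal/mol too high. The end lies 29.6 kcal/mol below the start, which leaves a barrier that comes to 36.8 kcal/mol for the way back. On end minus start the forecaster said -26.0 kcal/mol, which is 3.6 kcal/mol too high.

Next, follow the bonds at the metal. Cu4-B3 is 2.03 Å both before the step and at the saddle point. For Cu4-B3 in the transition structure the forecast was 2.16 Å, 0.13 Å too long. Now take the side-on hold on the end carbon. Cu4-C5 is 1.97 Å at the saddle, against 2.01 Å before the step and 2.90 Å after the step. The alkene carbons and the carbene carbon tell the rest. C2-C5 is 1.40 Å before the step, 1.47 Å in the transition structure and 1.56 Å after the step. Cu4-C2 goes from 2.09 Å before the step to 2.03 Å at the saddle point and to 1.97 Å after the step. Cu4-C1 passes from 1.95 Å through 1.90 Å in the transition state to 1.93 Å. Last, turn to the bond the boryl group gains. After the step C5-B3 is 1.56 Å. No length is given for C5-B3 in the transition state, where the method is less certain.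

Keep these final points in your notes. The drawing set the direction of addition, the calculation did not find it, and the direction that puts Cu4 on C5 is not part of this account. No other reactive group of the molecule was tested. The remaining steps of the cycle were left out.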